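Groups first, as drawn: in `O=[C:6]1[CH:1]=[C:3](c2ccccc2)[C@H:7]1c1ccncc1>>O=[C:6]=[CH:1]/[C:3](c1ccccc1)=[CH:7]/c1ccncc1` a phenyl ring sits on C3, and a pyridine ring sits on C7, joined through the pyridine carbon opposite its nitrogen. The step drawn here, read from left to right, is an electrocyclic ring opening of a cyclobutenone to a vinylketene.

Reactant, `O=[C:6]1[CH:1]=[C:3](c2ccccc2)[C@H:7]1c1ccncc1`: the central ring has four members, all of them carbon. Now by labels. C6 is the carbonyl carbon, with its oxygen outside the ring, and it is bonded to C1 and C7. C1 carries one hydrogen and is double-bonded to C3. C3 carries the phenyl ring and no hydrogen; it stands across the ring from C6, and C1 stands across from C7. C7 is the saturated ring carbon: it holds one hydrogen and the pyridine ring, links C3 back to C6, and is a stereocentre as drawn. So each of the two outer rings sits on a carbon next to the other's, with C3 and C7 directly bonded. The phenyl and pyridine rings carry no labels, and their links to C3 and C7 stay as drawn. The carbonyl oxygen stays on C6.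

Now the changes, and all four ring bonds take part. C6-C7 breaks, so the four-membered ring opens. C6-C1 rises to a double bond. C3-C7 rises to a double bond. C1-C3 drops to a single bond. That leaves the open chain `O=[C:6]=[CH:1]/[C:3](=[CH:7]/c1ccncc1)c1ccccc1`, where C6 bears two double bonds, one to oxygen and one to C1, C1 bears its hydrogen, C3 bears the phenyl ring, and C7 bears its hydrogen and the pyridine ring and is a stereocentre no longer.

B3LYP-D3(BJ)/def2-SVP for energies, geometries and harmonic frequencies alike, an ideal gas at 298.15 K and 1 atm; in this class one molecule passes through the saddle point, and barriers count from the minimum at the reactant end of the path. A Gibbs free energy of activation adds to the electronic barrier the changes in zero-point energy, thermal enthalpy and, times minus the temperature, entropy. In electronic energy 19.8 kcal/mol, in free energy 18.6 kcal/mol: this reaction's correction comes to -1.2 kcal/mol. 96 reactions counted for the class: a median correction of -1.4 kcal/mol, four in five between -2.0 kcal/mol and -1.0 kcal/mol; here it lies inside that range. Among these reactions a correction of -1.4 kcal/mol brought the electronic barrier to the one in free energy, within a margin of 0.6 kcal/mol, in at least four cases in five. Here: 18.4 kcal/mol with the median correction, 18.6 kcal/mol by the calculation: 0.2 kcal/mol apart, inside the margin.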